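I begin with `c1[cH:6][c:2](-[c:7]2[n:8](c3c(cccn3)[n:4]2)[CH2:3]C(=O)N(C)C)[c:1](cc1Cl)Cl`, molecule A. I start at the dimethylamide end. I walk through the carbonyl carbon to the methylene carbon and land on N8. N8 sits in an imidazole ring fused to a pyridine ring. One step on I reach C7, and C7-C2 leads out to a dichlorophenyl ring. Past C2 the ring runs round to a second chlorine, opposite the axis. That bond is my axis.

A neural network potential named OrbMol v2 produced the energies and structures.

Now I turn to `[c:9]1(-[c:14]2[c:17](c(nc(N(C)CC)[n:10]2)N)[CH2:16]N)[c:15]([Cl:13])cc(c[cH:12]1)Cl`, molecule B. I walk it the same way. From the ethylmethylamino end I enter a pyrimidine ring. I pass a ring nitrogen and the carbon with the amino group. Then I reach C17 with its aminomethyl arm, and then C14. C14-C9 leads out to a dichlorophenyl ring again, with its second chlorine opposite the axis.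

The step, each time, is a biaryl-type turn through the plane. I lay the drawings side by side. Both axes carry the same dichlorophenyl ring. On the other side, molecule A offers an imidazole ring and molecule B a pyrimidine ring. These molecules differ in more than the groups beside the axis. I keep that in mind and take molecule A first.

Next to the axis of molecule A, N8 bears a methylene carbon, N4 is bare, C1 bears a chlorine and C6 bears a hydrogen. At the top N8 of molecule A faces C6 and N4 faces C1. The twist of one ring against the other of molecule A is about 65° at the outset, 8° at the top and about 65° at the finish. Where N8 of molecule A passes C6, H3···H6 closes to 2.09 Å at the top. Gas-phase electronic energy is meant, measured from the starting minimum. I find a saddle point 9.9 kcal/mol above the start for molecule A. Each barrier comes from one starting conformer only. End minus start of molecule A is 0.4 kcal/mol, too little to call one the lower.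

Now I go through molecule B the same way. Of the four atoms beside the axis of molecule B, C15 bears a chlorine, C12 bears a hydrogen, C17 bears a methylene carbon and N10 is bare. At the top C17 of molecule B faces C12 and N10 faces C15. At the top the twist of one ring against the other of molecule B comes to 11°; it is about 65° at the outset and about 80° at the finish. Where C17 of molecule B passes C12, H16···H12 closes to 1.81 Å at the top. At the top, where N10 of molecule B meets C15, N10···Cl13 is down to 2.83 Å. At the outset the angle C17-C14-C9 of molecule B is 121°, at the top 125°, at the finish 120°. C14-C9 of molecule B reads 1.51 Å at the top, against 1.49 Å at the outset and 1.49 Å at the finish. I read a climb of 15.4 kcal/mol to the saddle point for molecule B. The end of molecule B lies 2.1 kcal/mol above the start. I also note 13.3 kcal/mol for the reverse step of molecule B.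

The potential aims to copy ωB97M-V/def2-TZVPD. I put the two summits together now. One saddle point was found per molecule, and more may exist. Which summit costs me the taller climb? Molecule B has the higher barrier, 5.5 kcal/mol above that of molecule A.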